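Look first at what the forecaster had in front of it, and at what it lacked. It saw the step as drawn, `O=[c:6]1o[cH:9][cH:2][n:8]1O>>O=[C:6]1O[CH:9]1/[CH:2]=[N:8]/O`, together with the list of bonds that change, the level and the medium, and it saw no number from the calculation. So start where it started, with the drawing. On the left you have a five-membered ring. C6 carries the carbonyl oxygen and sits between the ring oxygen and N8. N8 bears a hydroxy group and is joined to C2, C2 is joined to C9, and C9 closes the ring through the ring oxygen. On the right, C6, C9 and that same ring oxygen make a three-membered ring, and C9 carries a side chain in which C2 is double-bonded to N8. The hydroxy group stays on N8 throughout. Which bonds must change to get there? C6-C9 forms and N8-C6 breaks.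

What should such a step cost? The forecaster reasoned that the reactant would give up the conjugation of its nitrogen into the carbonyl, along with its delocalised ring. It thought that a carbonyl carbon forced into a three-membered ring would offer no compensation. The forecaster judged that the new oxime end would help a little and would fall short of offsetting that cost. From this the forecaster expected a strongly uphill step, and it guessed a figure for the barrier. The forecaster concluded that the transition state should be late and should resemble the product. It expected C6-C9 to be short by then and N8-C6 to be stretched, and it guessed a length for each.

Now let us turn to the calculation, and you need its ground rules in hand. Unless something else is named, an energy here is an electronic energy at B3LYP-D3(BJ)/def2-SVP in the gas phase, and a barrier is counted from the minimum at the reactant end of the path. Start with the whole step: the calculation gives a reaction energy in electronic energy between the minima at the two ends of the path at B3LYP-D3(BJ)/def2-SVP in the gas phase that comes to 30.3 kcal/mol.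

How high is the climb on the way there? Here you meet a 74.6 kcal/mol barrier in electronic energy above the minimum at the reactant end of the path at M06-2X/def2-TZVP//B3LYP-D3(BJ)/def2-SVP in the gas phase. Beside it stands a 72.5 kcal/mol barrier in electronic energy above the minimum at the reactant end of the path at ωB97M-V/def2-TZVP//B3LYP-D3(BJ)/def2-SVP in the gas phase. Last comes a 72.0 kcal/mol barrier in electronic energy above the minimum at the reactant end of the path at B3LYP-D3(BJ)/def2-SVP in the gas phase. The blind forecast of 58.0 kcal/mol for the barrier in electronic energy above the minimum at the reactant end of the path at B3LYP-D3(BJ)/def2-SVP in the gas phase was 14.0 kcal/mol too low.

What about the geometry? Take the new bond, and look at where it ends up: the path closes on C6-C9 measuring 1.46 Å at the product end of the path. The saddle point shows C6-C9 measuring 1.87 Å at the transition state. The forecast of 1.90 Å for C6-C9 was 0.03 Å too long, which counts as a hit.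

Now go to the bond that breaks, and begin with N8-C6 measuring 1.39 Å at the reactant end of the path. At the saddle point you find N8-C6 measuring 2.04 Å at the transition state. The forecast of 1.98 Å for N8-C6 was 0.06 Å too short, which counts as a hit.

Lengths alone leave you asking what the electrons are doing, so you need two further measures. The bond orders are of Wiberg's kind, in the IAO basis and the charges are IAO charges. What happens to the charges on the atoms involved? The nitrogen goes from a charge of 0.00 e on N8 at the reactant end of the path to a charge of -0.11 e on N8 at the transition state. The carbon that takes up the new bond goes from a charge of 0.00 e on C9 at the reactant end of the path to a charge of -0.11 e on C9 at the transition state. The carbonyl carbon goes from a charge of 0.54 e on C6 at the reactant end of the path to a charge of 0.57 e on C6 at the transition state.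

Does the change come in separate parts, with a resting point somewhere between them? Along the path the bonds change in one stage.

So what does the saddle point look like in terms of bonding? It carries a bond order of 0.37 for C6-C9 at the transition state and a bond order of 0.35 for N8-C6. Two further bonds change their order in this step, and for them you read a bond order of 1.53 for N8-C2 and a bond order of 1.35 for C9-C2.

How far have the two main bonds come? C6-C9 has made 39% of its change in bond order. N8-C6 has made 69% of its change in bond order. At the transition state, N8-C6 is further along than C6-C9. The two forming and breaking bonds have made 54% of their change in bond order on average at the transition state. The blind forecast that the transition state would be late does not hold: this is a central transition state.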